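The chloro member: `C[C@@H:1]1[CH:8]=[C:4](Cl)[CH2:7][S:3]1(=O)=O>>C/[CH:1]=[CH:8]/[C:4](Cl)=[CH2:7].O=[S:3]=O`. The acetyl member: `CC(=O)[C:4]1=[CH:8][C@H:1](C)[S:3](=O)(=O)[CH2:7]1>>CC(=O)[C:4](/[CH:8]=[CH:1]/C)=[CH2:7].O=[S:3]=O`.

Taken from left to right as drawn, the one reaction is a cheletropic loss of sulfur dioxide from a 3-sulfolene to a diene and so is the other.

Both reactions share one frame. The left-hand side holds a single molecule, a five-membered ring of S3, C1, C8, C4 and C7, with two oxygens on S3, a methyl group on C1 and a double bond between C8 and C4. The right-hand side holds two molecules: sulfur dioxide, which contains S3, and a diene chain in which C1, C8, C4 and C7 stand in a row. Two bonds break, C1-S3 and C7-S3. C1-C8 rises to a double bond, C4-C7 rises to a double bond, and C8-C4 drops to a single bond. The one group changed between the members stands on C4: a chlorine atom in the chloro member, and in the acetyl member an acetyl group bonded through its carbonyl carbon. On the left-hand side, C4 is an atom of the ring double bond, and the group stands next to C7, one of the two carbons bonded to S3. On the right-hand side, the group stands on C4 as an inner carbon of the diene, bonded to C8 and C7.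

The level B3LYP-D3(BJ)/def2-SVP and the gas phase are common to the four reaction energies; one definition serves both members: right-hand side less left-hand side, taken between the separate, relaxed molecules of the two sides; the four numbers rest on the structures optimised at B3LYP-D3(BJ)/def2-SVP, on which the harmonic frequencies are computed at the same level; reaction energies are ranked with their signs, the more negative being the lower, and not ranked at 1.0 kcal/mol or less apart; in the free energies the temperature is 298.15 K and each molecule is an ideal gas at 1 atm; both reactions split one molecule into two; the entropy gained with the new free motion enters only the free energy, with a minus sign.

In electronic energy, 5.6 kcal/mol is computed as the reaction energy of the chloro member, 10.8 kcal/mol as that of the acetyl member, so that the chloro member lies 5.2 kcal/mol lower.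

In free energy the chloro member shows a reaction energy of -11.1 kcal/mol, the acetyl member one of -5.7 kcal/mol: a difference of 5.4 kcal/mol, and the chloro member lies lower.

On paper, the acetyl member's reaction forwards and the chloro member's backwards add up to an exchange, whose energy is the acetyl member's reaction energy less the chloro member's.

The shifts from electronic energy to free energy are -16.7 kcal/mol (the chloro member) and -16.5 kcal/mol (the acetyl member); the difference was +5.2 kcal/mol and becomes +5.4 kcal/mol: a change of 0.2 kcal/mol.

Within the class (365 counted pairs from 285 reactions), 0.4 kcal/mol is the median size of a difference's change, 16.4 kcal/mol that of a reaction energy's shift; in eight pairs out of ten the change is 0.8 kcal/mol or less; ranking is possible in electronic energy for 269 pairs: in free energy the ranking comes out the same in 248, opposite in none, too close to call in 21; this pair was itself counted.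

Given a further pair from this class, no correction is applied: the difference in electronic energy is taken over in free energy, and eight times out of ten that misses by 0.8 kcal/mol or less; of the 269 ranked pairs the ranking survives in 248; for a single reaction energy the median shift is 16.4 kcal/mol, two times the difference's 0.4 kcal/mol or more; what is measured is the change of the kind of energy, not the error of the harmonic treatment.

In this pair the difference changes by 0.2 kcal/mol, within the rule's 0.8 kcal/mol; the ranking is the same both times: the chloro member lies lower in electronic energy and in free energy.

How often such an estimate holds was counted on some computed cases of the class; for further cases it may hold less often.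

The electronic reaction energies are better taken from ωB97M-V/def2-TZVP, which on the same geometries gives +14.9 kcal/mol for the chloro member and +20.2 kcal/mol for the acetyl member. In free energy that makes +3.7 kcal/mol for the acetyl member, which is uphill, not downhill.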